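`c12[n:9]([c:10]([cH:5]cc2)-[c:4]2[c:6]([CH3:1])ccc[cH:2]2)[cH:3]c(c1)C(N[C@H]1CN2CCC1CC2)=O`

A methyl-bearing benzene ring on one side and the six-membered part of an indolizine ring system on the other, with N9 at its bridgehead, meet at the bond C4-C10, the moving part of this amide: `c12[n:9]([c:10]([cH:5]cc2)-[c:4]2[c:6]([CH3:1])ccc[cH:2]2)[cH:3]c(c1)C(N[C@H]1CN2CCC1CC2)=O`. The amide on the five-membered ring and the bridged cage amine beyond it lie several bonds from this axis. No bond forms or breaks: this is a rotation around the bond linking two aromatic rings, by way of the flat form. Of the four atoms beside the axis, N9 belongs to a fused ring, C5 bears a hydrogen, C6 bears a methyl group and C2 bears a hydrogen. In the flat form C6 lines up with C5, and C2 with N9. The passage with C6 facing N9 was not computed.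

The forecaster set the amide and the cage amine aside as too remote from the moving bond to matter beyond faint electronic tuning. It placed the methyl-bearing ring well out of the plane of the fused system at the start, with the methyl group keeping away from H5 and H2 keeping away from H3, and it judged the weak conjugation across the bond unable to compete with those contacts. In the flat form along this path it pictured the methyl group pressed against H5 while H2 was pressed against H3 across N9, and it took this for the easier of the possible passages, the methyl group meeting an ordinary ring hydrogen instead of H3. It began its estimate from the cost of a methyl-hydrogen contact in a simple biaryl with a single ortho methyl group, then added a charge for the H3 contact, reasoning that the five-membered ring splayed H3 outward and made that contact gentler than in a naphthalene. It finally allowed for bending at C10 and C4 and puckering of the rings to relieve part of the strain, and it counted the stabilization lost from the twisted geometry as small.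

Behind both energies and geometries stands OrbMol v2 (a neural network potential). The calculation followed the methyl-bearing ring as it turned about C4-C10 from one minimum to its twin. The angle between the two ring planes moves from about 70° through 7° in the transition state to about 70°. On the twist at the start the forecaster said 68°, which is about 2° too narrow. C4-C10 runs from 1.48 Å through 1.50 Å at the saddle to 1.48 Å. The dihedral angle C6-C4-C10-N9 measures 170° at the transition state. Both edges of the ring pair come into contact at the saddle point. On the edge where C6 faces C5, the closest contact at the saddle point is H1···H5 at 1.88 Å. Where C2 passes N9, the nearest approach is H2···H3 at 1.65 Å. The angle C2-C4-C10 reads 121° in the transition structure, against 119° before the turn and 119° after the turn. The potential was fitted to ωB97M-V/def2-TZVPD. Energies complete the account. Barriers start from the starting minimum, as gas-phase electronic energy. The path climbs to a saddle point 20.6 kcal/mol above the start. The path started from one starting conformer. The end minus the start is 0.0 kcal/mol, too little to call one the lower. The forecast of 11.0 kcal/mol for the barrier lay 9.6 kcal/mol too low.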